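The forecaster pictured a carbon and a proton moving in one cyclic event in `C[C:1]1([OH:3])C([CH:5]=[O:2])[C:6]1(C)C>>C[C:1](C1[CH:5]([OH:2])[C:6]1(C)C)=[O:3]`. What can be read from the drawing alone? C1 carries a methyl group and the hydroxyl group O3-H3, and it shares a three-membered carbon ring with C6, which carries two methyl groups. The third ring carbon carries the aldehyde carbon C5. On the right side C6-C5 is a new bond and O2-H3 is a new bond, while C1-C6 is lost and O3-H3 is lost. C1-O3 rises to a double bond, and C5-O2 drops to a single bond. A three-membered ring closes again, with C5 in the place of C1.

What has to be known beyond the drawing? There are three things: the height of the barrier, the lengths of the changing bonds, and the position of the transition state. The forecaster reasoned that H3 would have to cross from O3 to O2 with no outside acid or base. A carbon-carbon bond would have to break while another formed, and that should add to the cost. The forecaster judged that the methyl groups on C6 would ease the migration, and that the methyl group on C1 would ease the new carbonyl. It reasoned that these effects would leave a barrier in the range of uncatalysed hydrogen transfers fused to a skeletal shift. At the crossing point C1-C6 should be stretched but unbroken, because C6 would have to be shared between C1 and C5. The forecaster expected O3-H3 to lengthen, with H3 roughly midway between the oxygens and slightly closer to O3. It concluded that the transition state would be central, with the carbon and hydrogen coordinates both intermediate.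

How high is the climb? One convention comes before any energy: energies are given in electronic energy at ωB97M-V/def2-TZVP//B3LYP-D3(BJ)/def2-SVP in the gas phase, unless something else is named, and a barrier is counted from the minimum at the reactant end of the path. The calculation gives a barrier in electronic energy above the minimum at the reactant end of the path at ωB97M-V/def2-TZVP//B3LYP-D3(BJ)/def2-SVP in the gas phase that comes to 48.7 kcal/mol. The blind forecast of 40.0 kcal/mol for the barrier in electronic energy above the minimum at the reactant end of the path at ωB97M-V/def2-TZVP//B3LYP-D3(BJ)/def2-SVP in the gas phase came out 8.7 kcal/mol too low. The balance of the whole step is a reaction energy of -4.4 kcal/mol in electronic energy between the minima at the two ends of the path at ωB97M-V/def2-TZVP//B3LYP-D3(BJ)/def2-SVP in the gas phase.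

What happens to the ring bond that must break? The optimised structures have C1-C6 at 1.49 Å at the reactant end of the path and C1-C6 at 2.30 Å at the transition state. The forecast of 2.05 Å for C1-C6 came out 0.25 Å too short.

And the proton's old bond? On the side of O3 the path passes through O3-H3 at 0.98 Å at the reactant end of the path and O3-H3 at 1.12 Å at the transition state. The forecast of 1.20 Å for O3-H3 came out 0.08 Å too long, which counts as a hit.

Where do the two new bonds stand? Their computed lengths are C6-C5 at 2.11 Å and O2-H3 at 1.36 Å. For comparison, the finished bonds have C6-C5 at 1.49 Å at the product end of the path and O2-H3 at 0.98 Å.

Lengths of different bonds are hard to compare, so how far has each bond come? Bond orders can answer that, and charges are IAO charges and bond orders are Wiberg bond orders in the IAO basis, at B3LYP-D3(BJ)/def2-SVP. The two carbon-oxygen bonds show a bond order of 1.39 for C1-O3 at the transition state and a bond order of 1.45 for C5-O2. On the carbon skeleton, C1-C6 has made 71% of its change in bond order, and C6-C5 has made 39% of its change in bond order. On the proton's side, O3-H3 has made 35% of its change in bond order, and O2-H3 has made 35% of its change in bond order. Over all the reacting bonds, the four forming and breaking bonds have made 45% of their change in bond order on average. As for the position of the saddle point, the blind forecast that the transition state would be central holds: the transition state is central.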